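`[Cl:5][C:2][Cl:9].CC(C)(C(F)(F)F)[C:6]#[CH:3]>>CC(C)(C(F)(F)F)[C:6]1=[CH:3][C:2]1([Cl:5])[Cl:9]`

`[Cl:5][C:2][Cl:9].COc1cccc(C(C)(C)[C:6]#[CH:3])c1>>COc1cccc(C(C)(C)[C:6]2=[CH:3][C:2]2([Cl:5])[Cl:9])c1`

The pair shown is made of two reactions of a single class: from left to right as drawn, an addition of a singlet carbene to an alkyne (a cyclopropene forms) each time.

Both the trifluoromethyl member and the 3-methoxyphenyl member have the same carbene on the left-hand side: C2, bonded to the two chlorine atoms Cl5 and Cl9 and to nothing else. Its partner on that side is, in both members, an alkyne whose triple bond joins C6 to the hydrogen-bearing end C3. C6 is bonded to a carbon with two methyl groups, and this carbon bears the group that differs. The right-hand side of each member is one molecule, a cyclopropene. Its ring has three atoms. The ring atoms are C2, C3 and C6. C2-C3 and C2-C6 are the two bonds that the right-hand side has and the left-hand side has not. C3-C6, a triple bond on the left-hand side, is a double bond on the right-hand side. No bond between labelled atoms is gone. The one group that is changed is the trifluoromethyl group of the trifluoromethyl member, which is a 3-methoxyphenyl group in the 3-methoxyphenyl member. On each side of each reaction it stands on the carbon with the two methyl groups: on none of C2, C3 and C6, next to none of them, and two bonds from C6. Within the 3-methoxyphenyl group, the methoxy group stands meta to the ring carbon bonded there.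

Only the kind of energy changes; level and medium stay B3LYP-D3(BJ)/def2-SVP and the gas phase; both reaction energies are defined alike: the difference between the separate, relaxed molecules of the two sides, with the left-hand side subtracted; neither kind of energy has structures of its own: structures and harmonic frequencies are those of B3LYP-D3(BJ)/def2-SVP; lower means more negative or less positive, and a lower member is named only where the two differ by more than 1.0 kcal/mol; each free energy is that of ideal gases at 1 atm and 298.15 K; a product that is one molecule has less free motion than the two reactants had, and only the free energy counts that loss of entropy.

In electronic energy the reaction energy of the trifluoromethyl member is -74.4 kcal/mol and that of the 3-methoxyphenyl member -75.9 kcal/mol; the 3-methoxyphenyl member's reaction energy is the lower of the two, by 1.5 kcal/mol.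

Taken in free energy, the reaction energy is -59.0 kcal/mol in the trifluoromethyl member's case and -59.4 kcal/mol in the 3-methoxyphenyl member's, 0.4 kcal/mol from each other: no lower member is named.

The 3-methoxyphenyl member's reaction energy less the trifluoromethyl member's equals the energy of an exchange on paper, in which the 3-methoxyphenyl member's reaction runs forwards and the trifluoromethyl member's backwards.

Between electronic energy and free energy the shifts in reaction energy are +15.4 kcal/mol for the trifluoromethyl member, +16.5 kcal/mol for the 3-methoxyphenyl member; that takes the difference from -1.5 kcal/mol to -0.4 kcal/mol: a change of 1.1 kcal/mol.

For 177 pairs from 135 reactions of the class, signs aside, the median is 15.8 kcal/mol for a reaction energy's shift and 0.5 kcal/mol for a difference's change, and 1.0 kcal/mol bounds the change in eight pairs out of ten; a lower member is named in electronic energy in 79 pairs; in free energy that member stays lower in 53, gives way in none, and the call is too close in 26; this pair is part of that count.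

For one more pair from the class, the difference in electronic energy serves as the estimate in free energy, to within 1.0 kcal/mol eight times out of ten; the lower member stays the lower in 53 of 79 pairs that can be ranked; for a single reaction energy the median shift is 15.8 kcal/mol, two times the difference's 0.5 kcal/mol or more; whether the harmonic treatment is right in itself, these counts do not say.

In this pair the difference changes by 1.1 kcal/mol, outside the rule's 1.0 kcal/mol; the 3-methoxyphenyl member lies lower in electronic energy, while in free energy no lower member can be named.

How often such an estimate holds was counted on some computed cases of the class; for further cases it may hold less often.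

On the same geometries the more reliable ωB97M-V/def2-TZVP gives electronic reaction energies of -68.4 kcal/mol for the trifluoromethyl member and -69.0 kcal/mol for the 3-methoxyphenyl member.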